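Read from the structures, `[CH:5]#[N+:6][NH-:4].CC(C)(C)/[CH:3]=[CH:1]/[N+](=O)[O-]>>CC(C)(C)[C@H:3]1[CH:5]=[N:6][NH:4][C@@H:1]1[N+](=O)[O-]` places a tert-butyl group on C3 and a nitro group on C1, the two carbons of the alkene, which are drawn trans across their double bond. Each of these two carbons also carries one hydrogen, so C3 is bonded to the quaternary carbon of the tert-butyl group and C1 to the nitrogen of the nitro group. The other partner, `[CH:5]#[N+:6][NH-:4]`, bears hydrogen alone as substituents: one hydrogen on the terminal carbon C5 and one on the terminal nitrogen N4. Between these two atoms stands N6, joined to C5 by a triple bond and to N4 by a single bond. As drawn, N6 carries a formal positive charge and N4 a formal negative charge. As drawn, from left to right, this step is a 1,3-dipolar cycloaddition of a nitrile imine to an alkene.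

Two bonds form in this step. The new bond C5-C3 joins the terminal carbon of the nitrile imine to the carbon that bears the tert-butyl group. The new bond N4-C1 joins the terminal nitrogen to the carbon that bears the nitro group. The bond C3-C1 drops to a single bond, and C5-N6 drops from the triple bond of the reactant to a double bond. N6-N4 is drawn as a single bond on both sides, and no bond breaks as drawn. The product, `CC(C)(C)[C@H:3]1[CH:5]=[N:6][NH:4][C@@H:1]1[N+](=O)[O-]`, holds a ring of five atoms, which reads round as C3, C5, N6, N4 and C1. In that ring C5 keeps its hydrogen and N4 keeps its hydrogen, and the formal charges of N6 and N4 have disappeared from the drawing, while the nitro group retains its own. The tert-butyl group and the nitro group now stand on neighbouring ring carbons, C3 and C1, and both of these carbons are drawn as stereocentres. The ring nitrogen N4 lies next to the carbon with the nitro group, and the ring carbon C5 lies next to the carbon with the tert-butyl group. At the saddle point the reacting atoms C1, C3, C5, N6 and N4 form a ring of five atoms. How far have C5-C3 and N4-C1 come at that point?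

Counted from the complex of the two partners, the energies are electronic, at B3LYP-D3(BJ)/def2-SVP in the gas phase; how far a bond has come is measured by the share made of its change in Wiberg bond order from end to end of the path. 10.4 kcal/mol is the barrier, -56.6 kcal/mol the reaction energy. The saddle point has C5-C3 at 2.24 Å (bond order 0.31) and N4-C1 at 2.46 Å (bond order 0.19). 25%: so far, on the mean, the two forming bonds have come at the saddle point; over 273 steps of the class, computed alike, the median is 23%, and the middle eight tenths run from 19% to 26%: this step lies at the upper edge of that span, within a point of its end. Halved at the median of their reaction energies, -56.0 kcal/mol, these steps show a median of 22% at the saddle points of the more downhill half and of 25% in the other half: in this class the bonds have come less far at the saddle points of the more downhill steps; this step is of the more downhill half. Three classes computed alike, in the order of their median reaction energies, each with that median and with the median of how far the bonds have come at its saddle points: this step's class, 273 steps: -56.0 kcal/mol, 23%; a hetero-Diels-Alder reaction of a heterodiene with an alkene, 165 steps: -29.0 kcal/mol, 35%; a 1,3-shift of a silyl group from nitrogen to oxygen, 46 steps: +9.2 kcal/mol, 51%. On a next step of this step's class allow for 4 points to either side of the class's median: eight of ten or more of its steps lie within that; less far the more downhill that next step is.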